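At what point of its path does the saddle point of the step `CC(C)[C:1]1=[CH:4][C:5](=O)[C@H:2]1F>>CC(C)/[C:1]([CH:4]=[C:5]=O)=[CH:2]\F` lie, and where does that point stand among the steps of its class?

The bond that has to be broken is C5-C2, the ring bond between the carbonyl carbon C5 and the fluorine-bearing carbon C2. No new bond has to be made between atoms that were unbonded in the reactant: every other change is a change of order between carbons already joined. C5-C4 rises to a double bond, C1-C2 rises to a double bond, and C4-C1 drops to a single bond. As drawn, from left to right, this step is an electrocyclic ring opening of a cyclobutenone to a vinylketene.

The reactant, `CC(C)[C:1]1=[CH:4][C:5](=O)[C@H:2]1F`, is a four-membered carbon ring with one ring double bond and one ketone carbonyl. Going round the ring, the atoms are C1, C4, C5 and C2, and C2 closes back onto C1. The ring double bond joins C1 and C4. The carbonyl stands at C5, which has C4 on one side and C2 on the other. C2 is a stereocentre as drawn, and it carries one hydrogen and the fluorine.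

The product, `CC(C)/[C:1]([CH:4]=[C:5]=O)=[CH:2]\F`, is an open chain and an isomer of the reactant. C5 now stands between the oxygen and C4, both joined to it by double bonds, and this is the ketene unit. C4 carries one hydrogen and is joined to C1 by a single bond. C1 is joined to C2 by a double bond, drawn with a defined configuration, and C2 keeps its hydrogen and its fluorine.

As for what the reacting atoms bear: of the four labelled carbons, C1 holds the isopropyl group, C2 the fluorine, C5 the carbonyl oxygen, and C4 a hydrogen. The fluorine therefore stands directly on one end of the bond that breaks, the carbonyl oxygen stands on the other end, and the isopropyl group stands on the carbon adjacent to C2 and to C4.

At B3LYP-D3(BJ)/def2-SVP in the gas phase: electronic energies, counted from the minimum at the reactant end of the path; a bond's progress is the share made of its change in Wiberg bond order between the path's two ends. 22.2 kcal/mol up to the saddle point, -0.1 kcal/mol from end to end of the path. The saddle point in numbers: C5-C2 2.10 Å (bond order 0.41). The 632 steps of its class, computed alike, have a median of 59% for how far the breaking bond has come at the saddle point, and eight of ten lie between 56% and 63%; here it is 57%: this step lies at the lower edge of that span, within a point of its end. Halved at the median of their reaction energies, -1.5 kcal/mol, these steps show a median of 58% at the saddle points of the half with the lower reaction energies and of 60% in the other half: in this class the bonds have come less far at the saddle points of the steps with the lower reaction energies; this step is of the half with the higher reaction energies. Beside two other classes computed alike, from the most downhill on, each with its median reaction energy and the median of how far the bonds have come at its saddle points: 165 steps of the kind a Curtius rearrangement: -47.7 kcal/mol, 35%; 90 steps of the kind a Wolff rearrangement: -23.2 kcal/mol, 40%; this step's own class, 632 steps: -1.5 kcal/mol, 59%. A next step of this step's class has 4 points to allow for around the class's median: eight of ten or more of its steps keep within that; less far the lower that next step's reaction energy. B3LYP-D3(BJ)/def2-SVP puts this step's reaction energy too low: on the same geometries ωB97M-V/def2-TZVP gives +3.0 kcal/mol. In electronic energy the path therefore ends above its start, not below. A path's ends need not be the lowest conformers: between the lowest located minima of the two sides, ωB97M-V/def2-TZVP gives an electronic reaction energy of +1.6 kcal/mol. At ωB97M-V/def2-TZVP the median reaction energy for this step's class would be about 0 kcal/mol in place of -1.5 kcal/mol. At ωB97M-V/def2-TZVP the median reaction energy for the Curtius rearrangement would be about -56 kcal/mol in place of -47.7 kcal/mol. At ωB97M-V/def2-TZVP the median reaction energy for the Wolff rearrangement would be about -33 kcal/mol in place of -23.2 kcal/mol.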